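`C1CC1[C:8]#[N+:3][O-:7].C/[CH:2]=[CH:9]/C=O`

The ring in which the bonds change has five atoms: C8, N3 and O7 from one molecule, C9 and C2 from the other. The whole change, as drawn, is `C1CC1[C:8]#[N+:3][O-:7].C/[CH:2]=[CH:9]/C=O>>C[C@@H:2]1[O:7][N:3]=[C:8](C2CC2)[C@H:9]1C=O`.

The first molecule, `C1CC1[C:8]#[N+:3][O-:7]`, is cyclopropyl nitrile oxide. C8 is triple-bonded to N3, and N3 is bonded to O7. N3 carries a formal plus charge and O7 a formal minus charge. C8 has a single substituent, the cyclopropyl group, and carries no hydrogen.

The second molecule, `C/[CH:2]=[CH:9]/C=O`, is crotonaldehyde, an aldehyde with four carbons in a chain. C9 and C2 are the two carbons of its double bond. C2 carries the methyl group and one hydrogen. C9 carries the aldehyde group and one hydrogen. The methyl and aldehyde groups are drawn trans across the double bond.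

The two molecules become one through two new bonds. C8-C9 forms between the carbon of the nitrile oxide and the alkene carbon that bears the aldehyde group. O7-C2 forms between the oxygen of the nitrile oxide and the alkene carbon that bears the methyl group. In the same step, C8-N3 drops to a double bond and C9-C2 drops to a single bond. The formal charges are gone in the drawn product.

That product, `C[C@@H:2]1[O:7][N:3]=[C:8](C2CC2)[C@H:9]1C=O`, is an isoxazoline, a neutral molecule with a five-membered ring. Going round the ring, one meets O7, N3, C8, C9 and C2, and then O7 again. The cyclopropyl group stays on C8, which is now double-bonded to N3. The aldehyde group stays on C9, the ring carbon beside C8. The methyl group stays on C2, the ring carbon bonded to O7. C2 and C9 each keep their one hydrogen, and both are drawn as stereocentres.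

A card of this reaction's class is counted over 30 reactions that we have computed ourselves, each with a path that joins its two ends; each is, as drawn, a 1,3-dipolar cycloaddition of a nitrile oxide to an alkene; all of them pair a nitrile oxide with an (E)-1,2-disubstituted alkene, come from parent structures in which the group on the nitrile oxide's carbon and the (E) group across the double bond from the methyl group are varied, and have 9 to 11 non-hydrogen atoms in all. A barrier counts from the separated molecules; all energies are electronic, at ωB97M-V/def2-TZVP//B3LYP-D3(BJ)/def2-SVP in the gas phase. Eight of ten barriers of the card lie between 8.8 kcal/mol and 14.7 kcal/mol; the median is 11.7 kcal/mol. With each member left out in turn, the median of the others misses its barrier by 2.4 kcal/mol on the mean and comes within two kcal/mol for 43% of them. Left out in its turn, this reaction is given 11.9 kcal/mol. The calculation gives a barrier of 9.1 kcal/mol. That lies inside the span of the card's middle eight tenths. The estimate is 2.8 kcal/mol too high; this miss is about as large as the card's mean error, 2.4 kcal/mol. At the saddle point, for C8-C9 eight of ten of the card's reactions have 2.12 Å to 2.23 Å, the card estimates 2.19 Å, and the calculation gives 2.22 Å; for O7-C2 eight of ten of the card's reactions have 2.19 Å to 2.61 Å, the card estimates 2.39 Å, and the calculation gives 2.19 Å. The saddle point is early, judged by how far the bond changes have come.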